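`CC[c:4]1cc[c:10]([O:6][CH2:2][CH:8]=[CH2:1])[cH:9][cH:5]1>>CC[C:4]1=[CH:5][C@@H:9]([CH2:1][CH:8]=[CH2:2])[C:10](=[O:6])C=C1`

`CS[c:4]1cc[c:10]([O:6][CH2:2][CH:8]=[CH2:1])[cH:9][cH:5]1>>CS[C:4]1=[CH:5][C@@H:9]([CH2:1][CH:8]=[CH2:2])[C:10](=[O:6])C=C1`

One class holds both reactions shown: taken from left to right as drawn, either one is a Claisen-type [3,3]-sigmatropic rearrangement of an allyl vinyl or allyl aryl ether, sulfide or amine.

The reacting core is the same in the ethyl member and the methylthio member. On the left-hand side of each stands an allyl aryl ether: ring carbon C10 carries O6, and O6 carries the allyl chain through C2, with C8 in the middle and C1 as the terminal methylene end. On the right-hand side stands a ring ketone with C10 as the carbonyl carbon. The allyl chain is bound to C9 through C1, and C2 is the terminal methylene end. C9 keeps its hydrogen and is a saturated carbon on this side. The new bond is C9-C1; O6-C2 is gone. C10-O6 and C2-C8 each rise to a double bond, and C8-C1 drops to a single bond. Inside the ring, C9-C10 and C9-C5 drop to single bonds and C5-C4 rises to a double bond. The one changed group is on C4: an ethyl group joined through carbon in the ethyl member, a methylthio group joined through sulfur in the methylthio member. It stands on C4 on both sides, an atom of C5-C4. C4 lies two bonds from C9 and across the ring from C10.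

Lower means more negative or less positive, and a lower member is named only where the two differ by more than 1.0 kcal/mol; one definition serves both members: right-hand side less left-hand side, taken between the reactant and the product, each at its lowest located minimum; reactants and products keep their gas-phase structures, and the solvent model is applied to these in a single-point calculation; neither the kind of energy nor the level changes: each number is an electronic reaction energy at B3LYP-D3(BJ)/def2-SVP.

In the gas phase, 10.0 kcal/mol is computed as the reaction energy of the ethyl member, 10.9 kcal/mol as that of the methylthio member: a difference of 0.9 kcal/mol, too close to call.

The ethyl member's reaction energy in a conductor-like polarizable continuum model of acetonitrile amounts to 8.4 kcal/mol, the methylthio member's to 9.6 kcal/mol, so that the ethyl member lies 1.2 kcal/mol lower.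

The methylthio member's reaction energy less the ethyl member's equals the energy of an exchange on paper, in which the methylthio member's reaction runs forwards and the ethyl member's backwards.

As the medium changes, the ethyl member's reaction energy shifts by -1.6 kcal/mol, the methylthio member's by -1.3 kcal/mol; that takes the difference from +0.9 kcal/mol to +1.2 kcal/mol: a change of 0.3 kcal/mol.

For this class the count runs over 1,477 pairs, which draw on 1,515 reactions: the median sizes are 1.1 kcal/mol for the shift of a reaction energy and 0.5 kcal/mol for the change of a difference; in eight pairs out of ten the change stays at 1.1 kcal/mol or less; ranking is possible in the gas phase for 1,083 pairs: in the conductor-like model of acetonitrile the ranking comes out the same in 952, opposite in none, too close to call in 131; this pair was itself counted.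

Given a further pair from this class, take the difference as it stands in the gas phase and use that value in the conductor-like model of acetonitrile: eight pairs out of ten stay within 1.1 kcal/mol; the ranking is kept in 952 of 1,083 ranked pairs; the 0.5 kcal/mol of a difference compares with 1.1 kcal/mol for a reaction energy on its own: at least double; what is measured is the change of medium, not the error of the continuum model.

This pair's own difference changes by 0.3 kcal/mol between the two settings, within the rule's 1.1 kcal/mol; in the gas phase no lower member can be named, while in the conductor-like model of acetonitrile the ethyl member lies lower.

How often such an estimate holds was counted on some computed cases of the class; for further cases it may hold less often.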